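Start with the bonds to be made in `C1CC1[N+:8](=[CH2:6])[O-:5].CC(C)C[C:1]#[CH:7]>>CC(C)C[C:1]1=[CH:7][CH2:6][N:8](C2CC2)[O:5]1`: C6-C7 and O5-C1. Nothing comes apart completely here. C6-N8 drops to a single bond, and C7-C1 drops to a double bond.

Take the left partner, `[CH2:6]=[N+:8]([O-:5])C1CC1`, atom by atom. C6 is a methylene end, joined by a double bond to N8. N8 carries the formal positive charge and the cyclopropyl group, and it is joined to O5, which carries the formal negative charge. Now look at the right partner, `[CH:7]#[C:1]CC(C)C`. Its triple bond runs between C1 and C7. C7 is the terminal carbon with its hydrogen, and C1 bears the isobutyl group. So you have two pairs of atoms to watch: C6 of the left partner must meet C7 of the right one, and O5 must meet C1.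

Now draw the product, `CC(C)C[C:1]1=[CH:7][CH2:6][N:8](C2CC2)[O:5]1`, and walk around its ring with me: from C1 to C7, on to C6, on to N8, on to O5, and back to C1. That makes a ring of five atoms, and you can check for yourselves that the formal charges on N8 and O5 are gone. The cyclopropyl group stays on N8, and the isobutyl group stays on C1.

As drawn, from left to right, this step is a 1,3-dipolar cycloaddition of a nitrone to an alkyne.

You need two conventions for what comes next. The level is B3LYP-D3(BJ)/def2-SVP in the gas phase, the energies are given in electronic energy and a barrier is counted from the complex of the two partners, unless something else is named. Bond orders are Wiberg bond orders in the IAO basis.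

Now walk along the path from the reactant end, and keep your eye on the pairs C6 and C7, O5 and C1: the point at 1% of the stretch of the path in which the bonds change has an electronic energy at B3LYP-D3(BJ)/def2-SVP in the gas phase of 7.6 kcal/mol above the complex of the two partners, with 2.70 Å for C6-C7 (bond order 0.05), 2.54 Å for O5-C1 (0.05).

Where does the transition state lie? The transition state lies at 40% of the stretch of the path in which the bonds change.

How far have the two forming bonds come there? Early or late is judged here by the bond orders: on average the two forming bonds have come 32% of their way at the transition state (early under 40%, late over 60%), which makes it early; the place on the way, in per cent of the stretch, is a second measure. Along the path the bonds change in one stage.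

What does the climb to that transition state cost you? The calculation gives a 16.2 kcal/mol barrier at B3LYP-D3(BJ)/def2-SVP in the gas phase, in electronic energy, above the complex of the two partners. Beside it stands a 19.1 kcal/mol barrier at ωB97M-V/def2-TZVP//B3LYP-D3(BJ)/def2-SVP in the gas phase, in electronic energy, above the complex of the two partners.

Go back to C6 and C7, and to O5 and C1, at that very place: the point at 40% of the stretch of the path in which the bonds change has an electronic energy at B3LYP-D3(BJ)/def2-SVP in the gas phase of 16.2 kcal/mol above the complex of the two partners, with 2.13 Å for C6-C7 (bond order 0.38), 2.20 Å for O5-C1 (0.27).

The point at 40% of that stretch is not the path's end: its energy stands 56.0 kcal/mol above the minimum at the product end of the path. The path as a whole comes to a -39.8 kcal/mol reaction energy at B3LYP-D3(BJ)/def2-SVP in the gas phase, in electronic energy, between the minima at the two ends of the path.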